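In `C/[C:9](N)=[N:4]/[CH:5](O)[N:7](C)N>>C[C:9](N)(/[N:4]=[CH:5]/O)[N:7](C)N`, N7-C9 has to be made and C5-N7 broken: what barrier does this step carry, and what allowance belongs to a next step of its class? The bonds that change in this step: a carbon-nitrogen bond forms, a carbon-nitrogen bond breaks, a carbon-nitrogen single bond becomes a double bond and a carbon-nitrogen double bond becomes a single bond; the members of its class, steps that start from one molecule, drawn from a public data set and recomputed here, share this pattern. Membership goes by the changing bonds and by which of them share an atom, not by what else the molecule bears; the largest member has 10 non-hydrogen atoms. The reactant is an open chain. C9 bears a methyl group and an amino group and is double-bonded to N4. N4 is single-bonded to C5, which bears one hydrogen and a hydroxyl group and is joined to N7. N7 carries a methyl group and an amino group of its own and has no bond to C9 in the reactant. The new bond N7-C9 forms at the carbon of the double bond, and C5-N7 breaks at the carbon on the other side of N4. C9-N4 drops to a single bond and C5-N4 rises to a double bond. The reacting atoms are C9, N4, C5 and N7, and at the saddle point they form a ring of four atoms. In the product, C9 bears four single bonds, one of them to N7, and C5 bears its hydrogen, its hydroxyl group and the double bond to N4. The geometries come from B3LYP-D3(BJ)/def2-SVP; the barriers, electronic energies in the gas phase, count from the minimum at the reactant end of the path. Between M06-2X/def2-TZVP and ωB97M-V/def2-TZVP this step's barrier moves by -1.2 kcal/mol: from 52.2 kcal/mol to 51.0 kcal/mol. Of its class 116 steps are computed alike: for them that move has a median of -1.6 kcal/mol, and eight of ten lie between -2.4 kcal/mol and -0.6 kcal/mol: this step lies inside that span. The barrier at ωB97M-V/def2-TZVP of a next step computed alike is estimated by its barrier at M06-2X/def2-TZVP with the class's median added, give or take 1.0 kcal/mol: it held in eight of ten or more of these steps. Taken as it is, this step's barrier at M06-2X/def2-TZVP misses the one at ωB97M-V/def2-TZVP by 1.2 kcal/mol; with the median added the sum reads 50.6 kcal/mol and misses by 0.4 kcal/mol: within the allowance. The 116 steps counted include this step.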